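I look at what the forecaster looked at: `C[C:7]1(C)[CH:9]=[CH:8][C:4](c2cccnc2)=[CH:1][S:6]1>>C[C:7](C)=[CH:9]/[CH:8]=[C:4](/c1cccnc1)[CH:1]=[S:6]`. The forecaster reasoned that the barrier should depend on how much of S6-C7 must be lost before the new conjugated framework stabilizes the structure. I keep that as my opening question. The step drawn here, read from left to right, is a six-electron ring opening of a 2H-thiopyran, in which the bond from sulfur to the saturated ring carbon breaks, to an open-chain thiocarbonyl compound with a cis middle double bond.

I read the drawing now, atom by atom. The ring holds six atoms: S6, C7, C9, C8, C4 and C1. S6 is joined to C7 on one side and to C1 on the other. C7 carries two methyl groups. C4 carries the pyridyl group. C1 and C4 share a double bond in the ring, and so do C8 and C9. S6-C7 breaks. S6-C1 rises to a double bond. C7-C9 rises to a double bond. C8-C4 rises to a double bond. C9-C8 drops to a single bond. C4-C1 drops to a single bond. I have the drawn change in hand. Now I turn to the substituents, one at a time.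

The forecaster argued that the two methyl groups should weaken S6-C7 somewhat. It reasoned that those methyl groups should also stabilize the open form on their new alkene carbon. The forecaster expected the pyridyl group to stay conjugated at both ends and to lower the barrier a little. The forecaster judged that help to be modest.

Then I come to the product. The forecaster judged a carbon-sulfur double bond to be a poor pi bond. It reasoned that the open chain should lie higher in energy than the closed ring. An endothermic step should push the transition state toward the product side, so the forecaster expected a late saddle point. It expected S6-C7 to be considerably stretched there. It guessed one figure for the barrier and one for that distance.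

I go to the calculation now, one item at a time, geometry before energy. I begin with the breaking bond. The optimised structures have S6-C7 at 1.86 Å at the reactant end of the path and S6-C7 at 2.68 Å at the transition state. The forecast of 2.40 Å for S6-C7 proved 0.28 Å too short.

Bond orders come next, and I need their definition. By bond order is meant the Wiberg bond order in the IAO basis, by charge the IAO charge, at B3LYP-D3(BJ)/def2-SVP. How far has S6-C7 gone? S6-C7 stands at 77% of its change in bond order at the transition state, with an S6-C7 bond order of 0.25. I move on to the bonds drawn single in the ring. The calculation has an S6-C1 bond order of 1.58, a C7-C9 bond order of 1.47 and a C8-C4 bond order of 1.39. I move on to the bonds drawn double in the ring. There I read a C9-C8 bond order of 1.37 and a C4-C1 bond order of 1.31. Along the path the bonds change in one stage. The blind forecast that the transition state would be late holds: this is a late transition state.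

Charge is my next item. I compare each atom at both ends of its change, and I take the sulfur end of the breaking bond to begin. The computed values are 0.18 e on S6 at the reactant end of the path and -0.06 e on S6 at the transition state. The carbon end carries -0.01 e on C7 at the reactant end of the path and 0.13 e on C7 at the transition state.

I take the energies last. The level is ωB97M-V/def2-TZVP//B3LYP-D3(BJ)/def2-SVP in the gas phase, the energies are given in electronic energy and a barrier is counted from the minimum at the reactant end of the path, unless something else is named. I start with the step as a whole, where the calculation gives a reaction energy of 25.4 kcal/mol between the minima at the two ends of the path, in electronic energy at ωB97M-V/def2-TZVP//B3LYP-D3(BJ)/def2-SVP in the gas phase. Next I try the continuum models. The barrier, counted from the reactant at its lowest located minimum, moves by 0.3 kcal/mol on the way from the gas phase into the SMD (solvation model based on density) continuum model of toluene, at B3LYP-D3(BJ)/def2-SVP, in electronic energy: the two values count as about the same. The barrier, counted from the reactant at its lowest located minimum, moves by 0.5 kcal/mol on the way from the gas phase into the SMD (solvation model based on density) continuum model of acetonitrile, at B3LYP-D3(BJ)/def2-SVP, in electronic energy: the two values count as about the same. I return to the gas phase and compare the methods on one set of structures. On the geometries optimised at B3LYP-D3(BJ)/def2-SVP, the saddle point's and those of the minima on both sides, the barrier in electronic energy above the minimum at the reactant end of the path in the gas phase comes to 23.6 kcal/mol at B3LYP-D3(BJ)/def2-SVP, 22.8 kcal/mol at B3LYP/6-31G(d), 22.9 kcal/mol at B3LYP-D3(BJ)/6-31G(d), 28.6 kcal/mol at PBE0-D3(BJ)/def2-TZVP and 31.8 kcal/mol at ωB97M-V/def2-TZVP. The blind forecast of 30.0 kcal/mol for the barrier in electronic energy above the minimum at the reactant end of the path at ωB97M-V/def2-TZVP//B3LYP-D3(BJ)/def2-SVP in the gas phase proved 1.8 kcal/mol too low, which counts as a hit.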